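Student: How high is the barrier when `CC(C)CN(O)C(N)=O` throws out propane, and how close can one come to it from the drawings alone?

Tutor: Let us begin with what the forecaster had in hand. It saw the reactant `C[CH:9](C)[CH2:5][N:8](C(N)=O)[OH:1]`, the two products `C[CH2:9]C` and `NC(=O)[N+:8]([O-:1])=[CH2:5]`, the bonds that change, and the method. It saw no energy, no distance and no bond order. The drawings say this much to anyone. The hydroxyl hydrogen H1 leaves O1 and ends up on C9, the carbon that carries the two methyl groups. The bond C9-C5 breaks, and that sets propane free. The piece left over keeps C5 on N8, now drawn with a double bond, a positive nitrogen and a negative oxygen.

From here on comes the reasoning of the forecaster. The forecaster pictured a hydrogen shift through a small cyclic array made of H1, O1, N8, C5 and C9. It reasoned that such an array would be cramped, and that the hydrogen could not travel in a straight line from oxygen to carbon. That geometry was expected to make the climb costly. The forecaster thought that the lone pairs on nitrogen and oxygen would feed the new pi bond, and that the urea carbonyl could take up some charge. To the forecaster this help would soften the cost only in part, since a carbon-carbon sigma bond would be traded for a pi bond. The forecaster expected the carbon-carbon bond to be stretched clearly past a single bond yet still not severed. The hydrogen should sit roughly midway between oxygen and carbon, still shared. The forecaster judged that bond breaking would run beyond bond making while the hydrogen stood midway, and it concluded that the transition state would be central.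

Now to the optimised structures, starting with geometry. The carbon-carbon bond starts with C9-C5 at 1.54 Å at the reactant end of the path, and the saddle point has C9-C5 at 2.34 Å at the transition state. On that distance, the forecast of 2.15 Å for C9-C5 came out 0.19 Å too short. The hydroxyl bond begins with O1-H1 at 0.98 Å at the reactant end of the path and the calculation finds O1-H1 at 1.23 Å at the transition state. The forecast of 1.25 Å for O1-H1 came out 0.02 Å too long, which counts as a hit. The new bond to carbon shows C9-H1 at 1.43 Å.

How far has each bond come? A word on terms: by bond order is meant the Wiberg bond order in the IAO basis, by charge the IAO charge, at B3LYP-D3(BJ)/def2-SVP. For the hydrogen's old bond, O1-H1 has made 48% of its change in bond order at the transition state, and for its new one, C9-H1 has made 45% of its change in bond order. For the carbon-carbon bond, C9-C5 has made 62% of its change in bond order. Over the set, on average the three forming and breaking bonds stand at 52% of their change in bond order. As to where the saddle point lies, the blind forecast that the transition state would be central holds: the saddle point is central.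

That leaves the energy, and its convention: barriers are counted from the minimum at the reactant end of the path; unless something else is named they are given in electronic energy, in the gas phase, at M06-2X/def2-TZVP//B3LYP-D3(BJ)/def2-SVP. The climb to the saddle point comes out as a 71.7 kcal/mol barrier in electronic energy above the minimum at the reactant end of the path at M06-2X/def2-TZVP//B3LYP-D3(BJ)/def2-SVP in the gas phase. The blind forecast of 55.0 kcal/mol for the barrier in electronic energy above the minimum at the reactant end of the path at M06-2X/def2-TZVP//B3LYP-D3(BJ)/def2-SVP in the gas phase came out 16.7 kcal/mol too low.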